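How high is the barrier of `COC(=O)[CH:8]=[N+:5]=[N-:1].c1coc([C:7]#[CH:2])n1>>COC(=O)[C@H:8]1[N:5]=[N:1][CH:2]=[C:7]1c1ncco1`, when one and the same saddle point can be quoted as several numbers?

Begin with the bonds. Two have to be made, C8-C7 and N1-C2, and none breaks outright. C8 carries the ester group and a hydrogen, and it is joined to N5, which is joined to N1. C7 and C2 are the two ends of the triple bond: C7 carries the ring of oxygen and nitrogen, and C2 carries a hydrogen. Once the new bonds are in place, C8, N5, N1, C2 and C7 make up a ring of five atoms. On the way, C8-N5 drops to a single bond and C7-C2 drops to a double bond.

As drawn, from left to right, this step is a 1,3-dipolar cycloaddition of a diazo compound to an alkyne.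

Now your question splits in two. From which starting point do we count? And which level of theory supplies the energy? Hold both open for a moment, and let us begin with a definite value.

Here is our convention: the level is ωB97M-V/def2-TZVP//B3LYP-D3(BJ)/def2-SVP in the gas phase and the energies are given in electronic energy, unless something else is named; a barrier is counted from the separated molecules. For this saddle point, the calculation gives a 17.4 kcal/mol barrier in electronic energy above the separated molecules at ωB97M-V/def2-TZVP//B3LYP-D3(BJ)/def2-SVP in the gas phase.

Take the starting point. The separated molecules are one zero. The two partners also form a complex, a minimum at the reactant end of the path, and that minimum is a zero of its own. Counted from that complex, the same saddle point has a 23.5 kcal/mol barrier in electronic energy above the complex of the two partners at ωB97M-V/def2-TZVP//B3LYP-D3(BJ)/def2-SVP in the gas phase.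

How far apart do the two zeros lie at the level that produced the geometries? In the calculation, counted from the complex of the two partners the barrier in electronic energy at B3LYP-D3(BJ)/def2-SVP in the gas phase is 8.9 kcal/mol higher than counted from the separated molecules. One caution: in a basis of this size each partner borrows the other's basis functions once the two are close, which lowers the complex and the transition state by a few kcal/mol against the separated molecules (basis-set superposition).

Now the second question, the level of theory. Which value does each level give? As computed, on the geometries optimised at B3LYP-D3(BJ)/def2-SVP, the saddle point's and those of the minima on both sides, the barrier in electronic energy above the separated molecules in the gas phase comes to 13.4 kcal/mol at B3LYP-D3(BJ)/def2-SVP, 17.1 kcal/mol at M06-2X/6-311+G(d,p), 19.6 kcal/mol at M06-2X/def2-TZVP, 20.5 kcal/mol at ωB97X-D/def2-TZVP and 17.4 kcal/mol at ωB97M-V/def2-TZVP.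

Each of these can also be set against the level that made the geometries. One by one, set against B3LYP-D3(BJ)/def2-SVP, M06-2X/6-311+G(d,p)//B3LYP-D3(BJ)/def2-SVP raises the barrier, counted from the separated molecules, by 3.7 kcal/mol, both in electronic energy in the gas phase. Next, set against B3LYP-D3(BJ)/def2-SVP, M06-2X/def2-TZVP//B3LYP-D3(BJ)/def2-SVP raises the barrier, counted from the separated molecules, by 6.2 kcal/mol, both in electronic energy in the gas phase. And finally, set against B3LYP-D3(BJ)/def2-SVP, ωB97X-D/def2-TZVP//B3LYP-D3(BJ)/def2-SVP raises the barrier, counted from the separated molecules, by 7.1 kcal/mol, both in electronic energy in the gas phase.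

Where does the step lead? It ends in the ring `COC(=O)[C@H]1N=NC=C1c1ncco1`. The step has a -45.7 kcal/mol reaction energy in electronic energy between the minima at the two ends of the path at ωB97M-V/def2-TZVP//B3LYP-D3(BJ)/def2-SVP in the gas phase. It also has a -41.3 kcal/mol reaction energy in electronic energy between the minima at the two ends of the path at B3LYP-D3(BJ)/def2-SVP in the gas phase.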